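I start from the groups on the reacting atoms: `C[C@@:5](Oc1ccccc1)([CH2:2][CH:4]=[CH2:8])[CH:3]=[CH2:9]>>C/[C:5](Oc1ccccc1)=[CH:3]/[CH2:9][CH2:8][CH:4]=[CH2:2]`. C5 is a quaternary carbon. It carries a methyl group, a phenoxy group, the allyl arm through C2 and the vinyl arm through C3. C2 is a methylene joined to C4, and C4 is double-bonded to the terminal carbon C8. C3 is double-bonded to the terminal carbon C9. So the two alkene ends are C8 and C9.

Now I read the changes. C8-C9 forms and C2-C5 breaks. C4-C2 rises to a double bond and C5-C3 rises to a double bond. C8-C4 drops to a single bond and C3-C9 drops to a single bond. On the right, C5 keeps its methyl and phenoxy groups and C2 ends as a terminal methylene.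

The step drawn here, read from left to right, is a Cope rearrangement.

At the saddle point the reacting atoms form a ring of six atoms, in a chair.

What height should I look for? The forecaster reasoned that C5 would begin to flatten as C2-C5 broke. It reasoned that the lone pair on the phenoxy oxygen would feed the loosening bond. The forecaster judged that the methyl group and the oxygen would both make that bond easier to break, and it expected a barrier below that of a bare diene. On the product side, the forecaster reasoned that losing the quaternary centre would help. It expected the new substituted alkene to gain from conjugation with the oxygen lone pair, and it expected a clearly downhill step.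

I fix the convention now. Unless something else is named, an energy here is an electronic energy at ωB97M-V/def2-TZVP on geometries from B3LYP-D3(BJ)/def2-SVP in the gas phase and a barrier is counted from the reactant at its lowest located minimum.

The calculation puts the climb at a barrier of 35.8 kcal/mol above the reactant at its lowest located minimum, in electronic energy at ωB97M-V/def2-TZVP//B3LYP-D3(BJ)/def2-SVP in the gas phase.

The blind forecast of 28.0 kcal/mol for the barrier in electronic energy above the reactant at its lowest located minimum at ωB97M-V/def2-TZVP//B3LYP-D3(BJ)/def2-SVP in the gas phase lies 7.8 kcal/mol under the calculated value.

I take zero-point energy next. Going from electronic energy to electronic energy with zero-point energy at B3LYP-D3(BJ)/def2-SVP in the gas phase moves the barrier, counted from the reactant at its lowest located minimum, by 0.8 kcal/mol: the two values count as about the same. With that term included I have a barrier of 35.0 kcal/mol above the reactant at its lowest located minimum, in electronic energy with zero-point energy at ωB97M-V/def2-TZVP//B3LYP-D3(BJ)/def2-SVP in the gas phase.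

Enthalpy is my next stop. Going from electronic energy to enthalpy at B3LYP-D3(BJ)/def2-SVP in the gas phase lowers the barrier, counted from the reactant at its lowest located minimum, by 1.5 kcal/mol. Here I write down a barrier of 34.3 kcal/mol above the reactant at its lowest located minimum, in enthalpy at ωB97M-V/def2-TZVP//B3LYP-D3(BJ)/def2-SVP in the gas phase.

Free energy of activation is what it costs in free energy to bring the reactant from its minimum to the saddle point.

The harmonic form comes out at a barrier of 36.2 kcal/mol above the reactant at its lowest located minimum, in free energy (harmonic, 1 atm) at ωB97M-V/def2-TZVP//B3LYP-D3(BJ)/def2-SVP in the gas phase. Going from electronic energy to free energy (harmonic, 1 atm) at B3LYP-D3(BJ)/def2-SVP in the gas phase moves the barrier, counted from the reactant at its lowest located minimum, by 0.4 kcal/mol: the two values count as about the same.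

The low modes get their own treatment next, and I note a barrier of 35.8 kcal/mol above the reactant at its lowest located minimum, in free energy (low modes after Grimme, 1 atm) at ωB97M-V/def2-TZVP//B3LYP-D3(BJ)/def2-SVP in the gas phase.

The standard state is my last switch. I read a barrier of 36.2 kcal/mol above the reactant at its lowest located minimum, in free energy (harmonic, 1 M) at ωB97M-V/def2-TZVP//B3LYP-D3(BJ)/def2-SVP in the gas phase. The low-mode version stands at a barrier of 35.8 kcal/mol above the reactant at its lowest located minimum, in free energy (low modes after Grimme, 1 M) at ωB97M-V/def2-TZVP//B3LYP-D3(BJ)/def2-SVP in the gas phase.

Now the zero of the count. The path has its own starting minimum, and from there I get a barrier of 35.4 kcal/mol above the minimum at the reactant end of the path, in electronic energy at ωB97M-V/def2-TZVP//B3LYP-D3(BJ)/def2-SVP in the gas phase.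

Now I go to where the step leads. The calculation gives a -5.1 kcal/mol reaction energy between the minima at the two ends of the path, in electronic energy at ωB97M-V/def2-TZVP//B3LYP-D3(BJ)/def2-SVP in the gas phase. I also find a -6.6 kcal/mol reaction energy between the minima at the two ends of the path, in electronic energy at B3LYP-D3(BJ)/def2-SVP in the gas phase. I note a -4.9 kcal/mol reaction energy between the reactant and the product, each at its lowest located minimum, in electronic energy at ωB97M-V/def2-TZVP//B3LYP-D3(BJ)/def2-SVP in the gas phase.

The blind forecast of -10.0 kcal/mol for the reaction energy in electronic energy between the reactant and the product, each at its lowest located minimum at ωB97M-V/def2-TZVP//B3LYP-D3(BJ)/def2-SVP in the gas phase lies 5.1 kcal/mol under the calculated value.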